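`COC/[CH:5]=[CH:1]/[CH2:8][Se@:7](C)=[O:2]`

A: Take the ring of five atoms in which the bonds change, C5, C1, C8, Se7 and O2, in the reaction as drawn: `COC/[CH:5]=[CH:1]/[CH2:8][Se@:7](C)=[O:2]>>COC[C@H:5]([CH:1]=[CH2:8])[O:2][Se:7]C`.

B: Walk round that ring on the left side of the arrow.

A: O2 is double-bonded to Se7, and Se7 is joined to C8. C8 is a methylene carbon joined to C1, and C1 is double-bonded to C5. That makes a chain of five atoms, open between C5 and O2, and the new bond spans that gap.

B: And the groups outside the ring?

A: A methyl group stands on Se7 and a methoxymethyl group on C5. Each stays on its atom on both sides of the arrow. The drawing marks Se7 as a stereocentre on the left and C5 as one on the right.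

B: Now the right side.

A: O2 stands between C5 and Se7. C1 and C8 make up a vinyl group on C5, with C8 as its methylene end, and C8 has no bond to selenium.

B: Name the changes bond by bond.

A: C5-O2 forms and C8-Se7 breaks. As drawn, C1-C8 rises to a double bond, C5-C1 drops to a single bond and Se7-O2 drops to a single bond.

B: Which class of step does that make it?

A: The step drawn here, read from left to right, is a [2,3]-sigmatropic rearrangement of an allylic sulfoxide or selenoxide (the Mislow-Evans type).

B: Then state the terms for the numbers.

A: Throughout, energies are given in electronic energy at B3LYP-D3(BJ)/def2-SVP in the gas phase and a barrier is counted from the minimum at the reactant end of the path, unless something else is named. Further, bond orders are Wiberg bond orders in the IAO basis and charges are IAO charges.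

B: Now follow the atoms along the path.

A: Watch C5 against O2 and C8 against Se7: 1% of the way along the stretch of the path in which the bonds change, the electronic energy at B3LYP-D3(BJ)/def2-SVP in the gas phase lies 2.0 kcal/mol above the minimum at the reactant end of the path; C5-O2 measures 2.61 Å (bond order 0.07), C8-Se7 measures 2.12 Å (0.72).

B: Where does the transition state lie?

A: The transition state is reached at 46% of the stretch of the path in which the bonds change.

B: How high does it stand?

A: The climb comes out as a 7.1 kcal/mol barrier at B3LYP-D3(BJ)/def2-SVP in the gas phase, in electronic energy, above the minimum at the reactant end of the path. Beside it stands a 14.8 kcal/mol barrier at ωB97M-V/def2-TZVP//B3LYP-D3(BJ)/def2-SVP in the gas phase, in electronic energy, above the minimum at the reactant end of the path.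

B: How far have the bonds changed at that point?

A: At the transition state the two forming and breaking bonds stand, on average, at 39% of their change in bond order; under 40% counts as early and over 60% as late, so it is early; the per cent of the stretch measures something else, the place on the way. The path runs in two stages through a single transition state, with no minimum between them.

B: What do C5-O2 and C8-Se7 show beyond the transition state?

A: 77% of the way along the stretch of the path in which the bonds change, the electronic energy at B3LYP-D3(BJ)/def2-SVP in the gas phase lies 0.4 kcal/mol below the minimum at the reactant end of the path; C5-O2 measures 1.68 Å (bond order 0.72), C8-Se7 measures 2.75 Å (0.14). The path goes on beyond the point at 77% of that stretch: the energy there is still 16.4 kcal/mol above the minimum at the product end of the path. The calculation gives a reaction energy of -16.8 kcal/mol at B3LYP-D3(BJ)/def2-SVP in the gas phase, in electronic energy, between the minima at the two ends of the path.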